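`C[N:8]([SiH3:7])[C:3](c1cccc([N+](=O)[O-])c1)=[O:2]`

Bonds to track here, by label: Si7-O2 and Si7-N8, in `C[N:8]([SiH3:7])[C:3](c1cccc([N+](=O)[O-])c1)=[O:2]>>C/[N:8]=[C:3](\c1cccc([N+](=O)[O-])c1)[O:2][SiH3:7]`. The step drawn here, read from left to right, is a 1,3-shift of a silyl group from nitrogen to oxygen.

On the left sits an amide. N8 carries three partners: a methyl group, the silyl group through Si7, and the carbonyl carbon C3. C3 is double-bonded to O2 and also bears a benzene ring, with a nitro group meta to C3. Si7 carries three hydrogens beside its bond to N8. On the right sits a silyl imidate, an isomer of the amide: the same atoms, joined differently. Si7-O2 is the new bond on the product side, and Si7-N8 is gone. N8-C3 rises to a double bond, and C3-O2 drops to a single bond. O2 has two partners on this side, C3 and Si7, where the amide oxygen had C3 alone. N8 has two partners here as well, the methyl group and C3. As drawn, the methyl group lies on the same side of the N8-C3 double bond as the benzene ring, with O2 across from it.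

Reaction energies are differences between the reactant and the product, each at its lowest located minimum; both levels are run on one set of geometries, from B3LYP-D3(BJ)/def2-SVP; the energies are electronic, in the gas phase. This step's reaction energy reads 3.8 kcal/mol at B3LYP/def2-SVP and 4.8 kcal/mol at B3LYP-D3(BJ)/def2-SVP, a shift of +1.0 kcal/mol. Within the class, over 198 counted steps, the shift has its median at +1.9 kcal/mol; +1.0 kcal/mol to +3.6 kcal/mol holds eight of ten; among those counted, this step lies at the lower end of that span. With a further step of this class in hand, the class's rule gives that step's reaction energy at B3LYP-D3(BJ)/def2-SVP as the one at B3LYP/def2-SVP plus 1.9 kcal/mol, give or take 1.7 kcal/mol (how far that span reaches from its median); such a margin covers the move from one level to the other and says nothing of the error left at the second. Applied to this step, the rule turns 3.8 kcal/mol into 5.7 kcal/mol (plus 1.9 kcal/mol); at B3LYP-D3(BJ)/def2-SVP the calculation gives 4.8 kcal/mol; the difference, 0.9 kcal/mol, is inside the margin.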